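`C/[N:2]=[C:6](\c1ccc(F)cc1)[N:3]=[N+:9]=[N-:8]`

A methyl group sits on N2 and a phenyl ring with a fluorine at its para position sits on C6, and C6 also carries an azide chain through N3: `C/[N:2]=[C:6](\c1ccc(F)cc1)[N:3]=[N+:9]=[N-:8]>>C[n:2]1[c:6](-c2ccc(F)cc2)[n:3][n:9][n:8]1`.

As drawn, from left to right, this step is an azide-tetrazole ring closure.

The molecule on the left is an open-chain azide. Its carbon C6 is joined to N2 by a double bond and to N3 by a single bond, and N3 is the start of a chain of three nitrogens that runs on through N9 to N8. That chain carries a formal plus charge on N9 and a formal minus charge on N8. The molecule on the right is a tetrazole: one neutral ring of five atoms, four of them nitrogen and one carbon. The one new bond is N2-N8, which joins the nitrogen bearing the methyl group to the end nitrogen of the chain and closes the ring. No bond is lost outright. In the drawing of the ring with alternating single and double bonds, N2-C6 and N3-N9 drop to single bonds and C6-N3 rises to a double bond.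

A reaction energy is the difference between the reactant and the product, each at its lowest located minimum; electronic energies in the gas phase are used throughout; only the level of the energy changes: the geometries are those of B3LYP-D3(BJ)/def2-SVP. From B3LYP/def2-SVP to B3LYP-D3(BJ)/def2-SVP this step's reaction energy goes from -17.6 kcal/mol to -17.9 kcal/mol; that is a shift of -0.3 kcal/mol. For this class (401 counted steps), the median shift is -0.8 kcal/mol and eight of ten fall between -1.2 kcal/mol and -0.3 kcal/mol; among those counted, this step lies at the upper end of that span. With a further step of this class in hand, its reaction energy at B3LYP/def2-SVP less 0.8 kcal/mol stands for the one at B3LYP-D3(BJ)/def2-SVP, usually to within 0.5 kcal/mol, that span's farthest reach from its median; it is the shift's spread that the margin measures: how near either level comes to the true value is another matter. On this step: -17.6 kcal/mol less 0.8 kcal/mol gives -18.4 kcal/mol, against -17.9 kcal/mol at B3LYP-D3(BJ)/def2-SVP; the difference, 0.5 kcal/mol, is inside the margin.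

How often such an estimate holds was counted on some computed cases of the class; for further cases it may hold less often.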